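What has to be made and broken in this step, `FC(F)[C:6]#[N+:3][S-:7].CC[C:4](C1CC1)=[O:1]>>CC[C@:4]1(C2CC2)[S:7][N:3]=[C:6](C(F)F)[O:1]1`, and what does the calculation say about its barrier?

The step drawn here, read from left to right, is a 1,3-dipolar cycloaddition of a nitrile sulfide to a carbonyl group.

Two new bonds have to be made, C6-O1 and S7-C4. No bond has to be broken outright, but two bonds change as drawn: C6-N3 goes from a triple to a double bond, and O1-C4 drops to a single bond.

Take the two molecules in turn. The nitrile sulfide, `FC(F)[C:6]#[N+:3][S-:7]`, is a chain of three reacting atoms: C6, N3 and S7. C6 is triply bonded to N3, and N3 is singly bonded to S7. N3 carries a formal positive charge and S7 a formal negative charge. Beyond N3, C6 bears one substituent, a difluoromethyl group, whose carbon holds two fluorine atoms and one hydrogen. S7 is a terminal atom, bonded to N3 alone.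

The partner is a ketone, `CC[C:4](=[O:1])C1CC1`. Its carbonyl carbon C4 is double-bonded to O1 and bears an ethyl group and a cyclopropyl group, the three-membered ring attached through one of its carbons. O1 is bonded to C4 alone.

The ends pair up crosswise: the carbon end of the chain, C6, takes the oxygen O1, and the sulfur end, S7, takes the carbonyl carbon C4.

What is new in the product, `CC[C@@:4]1(C2CC2)[O:1][C:6](C(F)F)=[N:3][S:7]1`, is a five-membered ring of C4, S7, N3, C6 and O1, with no formal charges left. C4 now bears oxygen, sulfur, the ethyl group and the cyclopropyl group, and it is drawn as a single configuration.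

Gas phase, electronic energies, barriers from the separated molecules; the geometries come from B3LYP-D3(BJ)/def2-SVP.

This step's barrier is 3.3 kcal/mol at B3LYP-D3(BJ)/def2-SVP and 7.1 kcal/mol at B3LYP-D3(BJ)/def2-TZVP: it moves by +3.8 kcal/mol.

In its class, 42 steps computed alike, the same change comes to +3.3 kcal/mol in the median and to between +2.3 kcal/mol and +4.1 kcal/mol in eight of ten: this step lies inside that span.

For a next step of this class computed alike: add the class's median to the barrier at B3LYP-D3(BJ)/def2-SVP and allow for 1.0 kcal/mol: in eight of ten or more of these steps the sum lay that near the barrier at B3LYP-D3(BJ)/def2-TZVP.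

On this step itself 3.3 kcal/mol with the median added gives 6.6 kcal/mol, 0.5 kcal/mol from the 7.1 kcal/mol at B3LYP-D3(BJ)/def2-TZVP: within that allowance; with nothing added the two barriers lie 3.8 kcal/mol apart; this step is itself among the 42 steps counted.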